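`[CH3:4][OH:9].C[C@@H](c1cc(F)cc(F)c1)[CH:3]=[O:8]`

I start with what hangs on the reacting atoms. C4 carries three hydrogens, H4 among them, and the hydroxyl oxygen O9, which holds H9. C3 is an aldehyde carbon, double bonded to O8. Its one carbon neighbour bears a methyl group and a phenyl ring with two fluorines.

Here is the step as drawn: `[CH3:4][OH:9].C[C@@H](c1cc(F)cc(F)c1)[CH:3]=[O:8]>>[CH2:4]=[O:9].C[C@@H](c1cc(F)cc(F)c1)[CH2:3][OH:8]`. The step drawn here, read from left to right, is an uncatalysed transfer of two hydrogens from an alcohol to a carbonyl group.

I read the changes off the drawing. H4 leaves C4 and lands on C3. H9 leaves O9 and lands on O8. Two bonds form, H4-C3 and H9-O8. Two break, H4-C4 and O9-H9. C4-O9 rises to a double bond. C3-O8 drops to a single bond.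

Now for what one would expect from these structures. The forecaster pictured C4, H4, C3, O8, H9 and O9 closing into a cycle, so the two hydrogens should pass through one transition state in a single stage. The forecaster reasoned that H9 should move cheaply between the two oxygens. It expected O9-H9 to change before H4-C4. The forecaster judged that the step should be roughly thermoneutral to mildly uphill, so the transition state should sit near the middle. The forecaster judged the height of the barrier from the absence of any catalyst or metal.

I follow the path now, and I keep my eyes on the four bonds that form and break. Unless something else is named, barriers are counted from the complex of the two partners and given in electronic energy, in the gas phase, at B3LYP-D3(BJ)/def2-SVP. Charges are IAO charges and bond orders are Wiberg bond orders in the IAO basis.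

I begin with H4-C3 and H9-O8. 1% of the way along the stretch of the path in which the bonds change, the electronic energy at B3LYP-D3(BJ)/def2-SVP in the gas phase lies 9.9 kcal/mol above the complex of the two partners; H4-C3 measures 1.94 Å (bond order 0.05), H9-O8 measures 1.67 Å (0.10), H4-C4 measures 1.11 Å (0.90), O9-H9 measures 0.97 Å (0.78).

Where does the transition state lie? The transition state comes at 51% of the stretch of the path in which the bonds change. On its place, the blind forecast that the transition state would be central holds: at the transition state the four forming and breaking bonds stand, on average, at 51% of their change in bond order; under 40% counts as early and over 60% as late, so it is central; the per cent of the stretch measures something else, the place on the way.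

How far along is each of H4-C3, H9-O8, H4-C4 and O9-H9 at that point? At the transition state, H4-C3, H9-O8, H4-C4 and O9-H9 are about equally far along. On the sequence of the bonds, the blind forecast that O9-H9 would change before H4-C4 along the path stays open: the calculation does not settle it. The forecast that the path would run in one stage holds: the path has a single stage.

How high is the saddle? The calculation gives a 35.5 kcal/mol barrier above the complex of the two partners, in electronic energy at ωB97M-V/def2-TZVP//B3LYP-D3(BJ)/def2-SVP in the gas phase. The path's own figure is a 29.6 kcal/mol barrier above the complex of the two partners, in electronic energy at B3LYP-D3(BJ)/def2-SVP in the gas phase. The blind forecast of 36.0 kcal/mol for the barrier in electronic energy above the complex of the two partners at B3LYP-D3(BJ)/def2-SVP in the gas phase was 6.4 kcal/mol too high.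

Then I return to H4-C4 and O9-H9. 94% of the way along the stretch of the path in which the bonds change, the electronic energy at B3LYP-D3(BJ)/def2-SVP in the gas phase lies 12.8 kcal/mol above the complex of the two partners; H4-C3 measures 1.11 Å (bond order 0.88), H9-O8 measures 0.98 Å (0.76), H4-C4 measures 1.86 Å (0.07), O9-H9 measures 1.61 Å (0.11). From the point at 94% of that stretch the energy has 10.6 kcal/mol yet to fall to the minimum at the product end of the path. The calculation finds a reaction energy of 2.2 kcal/mol between the minima at the two ends of the path, in electronic energy at B3LYP-D3(BJ)/def2-SVP in the gas phase.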